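`C[N-:9][N+:5]#[C:4]C(F)(F)F.C/[CH:7]=[CH:6]/CO>>C[N:9]1[N:5]=[C:4](C(F)(F)F)[C@H:7](C)[C@H:6]1CO`

`C[N-:9][N+:5]#[C:4]C(F)(F)F.C/[CH:7]=[CH:6]/C>>C[N:9]1[N:5]=[C:4](C(F)(F)F)[C@@H:7](C)[C@@H:6]1C`

As drawn, from left to right, either reaction is a 1,3-dipolar cycloaddition of a nitrile imine to an alkene.

What stays the same in both reactions is the nitrile imine and the set of bonds that change. The nitrile imine has a chain of three reacting atoms: C4 carries a trifluoromethyl group, N5 stands in the middle with the plus charge, and N9 carries a methyl group and the minus charge. Its partner is a four-carbon alkene, trans as drawn, with the double bond between C7 and C6 and a methyl group on C7. Two new bonds form, C4-C7 and N9-C6. As drawn, no bond breaks: C7-C6 drops to a single bond, and C4-N5, a triple bond in the nitrile imine, is a double bond in the product. The one group that is changed sits on C6, an atom that takes on a new bond: the hydroxymethyl member has a hydroxymethyl group there, and the methyl member has a methyl group. In the hydroxymethyl member, the hydroxyl oxygen is one carbon away from C6. Each product is a five-membered ring of N9, N5, C4, C7 and C6, with the trifluoromethyl group still on C4 and the changed group still on C6.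

Which barrier is the lower is said only for gaps over 1.0 kcal/mol; no structure is optimised anew for either level: the geometries are those of B3LYP-D3(BJ)/def2-SVP; the numbers compared are electronic energies in the gas phase; a barrier means, for both members, the height above the separated molecules.

At M06-2X/def2-TZVP, the hydroxymethyl member has a barrier of 6.4 kcal/mol and the methyl member one of 9.0 kcal/mol; the gap is 2.6 kcal/mol, and the lower barrier is the hydroxymethyl member's.

At ωB97M-V/def2-TZVP the barrier is 4.6 kcal/mol for the hydroxymethyl member and 7.3 kcal/mol for the methyl member, a gap of 2.7 kcal/mol with the hydroxymethyl member as the lower.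

Set against M06-2X/def2-TZVP, ωB97M-V/def2-TZVP moves the hydroxymethyl member's barrier by -1.8 kcal/mol and the methyl member's by -1.7 kcal/mol; the gap between the two, counted as the methyl member's barrier less the hydroxymethyl member's, changes from +2.6 kcal/mol to +2.7 kcal/mol, by 0.1 kcal/mol.

For the 115 pairs counted in this class, which 134 reactions make up, a gap moves by 0.2 kcal/mol in the median where a barrier moves by 1.4 kcal/mol (sizes alone), and by 0.4 kcal/mol or less in eight pairs of ten; the order that is called at M06-2X/def2-TZVP, in 83 pairs, stands at ωB97M-V/def2-TZVP in 81, is turned round in none and is too close to call in 2; the count holds this pair too.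

Turning to a further pair of the class, take the gap at M06-2X/def2-TZVP as the estimate of the gap at ωB97M-V/def2-TZVP, usually to within 0.4 kcal/mol; against a gap's 0.2 kcal/mol, a barrier's own median move is 1.4 kcal/mol: twice as much or more; these numbers leave aside how near either level comes to the truth.

For this pair the gap's move is 0.1 kcal/mol: within the 0.4 kcal/mol of eight in ten; the hydroxymethyl member has the lower barrier at M06-2X/def2-TZVP and at ωB97M-V/def2-TZVP alike: the order holds.

How often such an estimate holds was counted on some computed cases of the class; for further cases it may hold less often.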